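`[RhH2+:3]<-1<-2(<-[P:1](CC[P:4]1(C)C)(C)C)(<-[CH2:7]=[CH:6]2c1[n:2]c2c(c([nH]1)=O)c(nn2-c1c(Cl)cc(cc1Cl)Cl)CC)<-[OH:8]C>>[RhH+:3]<-1([C@H:6]([CH3:7])c2[n:2]c3n(-c4c(cc(cc4Cl)Cl)Cl)nc(c3c([nH]2)=O)CC)(<-[OH:8]C)<-[P:4](C)(CC[P:1]1(C)C)C`

Begin at the trichlorophenyl ring at the far end of the drawing. It sits on a nitrogen of a fused bicycle whose rings carry an ethyl group, a carbonyl and a ring nitrogen bearing hydrogen. The ring carbon between this nitrogen and N2 bears C6, which is doubly bonded to terminal C7, and this alkene lies side-on on Rh3. What else sits on Rh3? At the start Rh3 carries bis(dimethylphosphino)ethane and methanol. Beside H3, Rh3 holds a second hydride. As drawn, the step is an insertion of an alkene into one rhodium-hydrogen bond of a cationic dihydride. At the start the alkene is already lined up with the bond from Rh3 to H3. The energies and structures were obtained with OrbMol v2, which is a neural network potential. C7-H3 forms while Rh3-H3 and Rh3-C7 turn into an agostic contact. This is a single step of the cycle, from a complex taken as already formed.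

The forecaster was given the drawing, the type of step and a note on the start, and no number. It took the metal for an electrophilic centre held by a strongly donating chelating diphosphine, with methanol as a weak, labile ligand and the hydride still mobile. It judged that the electron-poor heteroaryl group on C6 made the alkene a good acceptor, and that little reorganisation was needed: H3 only had to slide onto terminal C7 while C6 tightened onto the metal, a four-centre shift it considered easy for rhodium hydrides. It placed the metal on secondary C6, a carbon helped by the electron-poor ring but crowded, and it noted an open site that a weak contact from N2 or a neighbouring carbon-hydrogen bond could partly fill. Trading a metal-hydrogen bond and the alkene's pi bond for a strong carbon-hydrogen bond and a metal-carbon sigma bond looked fairly downhill to it. A modest, exothermic step then pointed to an early saddle point, with H3 still clearly on the metal.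

OrbMol v2 was fitted to ωB97M-V/def2-TZVPD, and a small network taught at this level on similar steps corrected its electronic energies. The complex bears a single positive charge, and no counterion was included. Barriers count from the first minimum, in gas-phase electronic energy. The calculation returns a barrier that comes to 1.7 kcal/mol. One starting conformer stands behind the barrier. The guess for the barrier, 7.0 kcal/mol, lay 5.3 kcal/mol too high. Against it stands a barrier of 8.0 kcal/mol for the way back. The end lies 6.3 kcal/mol below the start. The forecast of -6.0 kcal/mol for end minus start lay 0.3 kcal/mol too high.

Follow the atoms in turn, starting with the hydrogen that moves. Rh3-H3 is 1.58 Å at the start, 1.61 Å in the transition structure and 1.92 Å at the end. On Rh3-H3 at the transition state the forecaster offered 1.68 Å, which is 0.07 Å too long. At the start Rh3-C7 is 2.22 Å, at the saddle point 2.23 Å, at the end 2.37 Å. The carbons come next. Rh3-C6 moves from 2.18 Å in the transition structure to 2.09 Å at the end. C6-C7 is 1.39 Å at the start, 1.42 Å at the transition state and 1.50 Å at the end. C7-H3 is 1.16 Å at the end. The saddle-point length of C7-H3 is left out, as the method fixes it less well. It is not drawn, but at the end H3 and C7 are still held by Rh3, an agostic contact. Both phosphorus atoms stay on Rh3. Rh3-P1 is 2.36 Å at the start, 2.33 Å at the saddle and 2.21 Å at the end. Rh3-P4 goes from 2.26 Å through 2.28 Å in the transition state to 2.33 Å. Methanol stays on Rh3 in both drawings, with H8 turned towards N2. The distance H8···N2 stays at 1.7 Å throughout. The limits of this answer remain to be stated. In one direction, forward or back, the barrier lies near the method's error. Zero-point energy is missing from the electronic energies, while a hydrogen moves in this step. Forms with the ligands rearranged were not computed.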